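What does each molecule become when this pyridine meets this dioxirane, and which bonds between the labelled atoms are new or gone? In `COc1cccc(-c2ccc[n:4]c2)c1.[CH2:7]1[O:9][O:2]1>>COc1cccc(-c2ccc[n+:4]([O-:9])c2)c1.[CH2:7]=[O:2]`, the left side shows the groups at the reacting atoms: N4 is a ring nitrogen bonded to two ring carbons and to nothing else, O9 is bonded to C7 and O2, and C7 carries two hydrogens beside its two oxygens. As drawn, from left to right, this step is an oxidation of a pyridine at nitrogen to its N-oxide by a dioxirane.

The left side holds two molecules. One is a pyridine, a six-membered ring of five carbons and one nitrogen, with a methoxyphenyl ring on one of its carbons; a single ring carbon separates that carbon from the nitrogen. On the phenyl ring, the methoxy group stands meta to the link between the two rings. The other molecule is the dioxirane, a three-membered ring of one carbon and two oxygens.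

The right side also holds two molecules: the oxide `COc1cccc(-c2ccc[n+:4]([O-:9])c2)c1` and formaldehyde, `[CH2:7]=[O:2]`. N4-O9 is the new bond. O9-O2 breaks, and O9-C7 breaks, and O9 passes from the dioxirane to N4. On the product side, N4 bears a formal positive charge, and O9, bonded to N4 alone, bears a formal negative charge. O2-C7 rises to a double bond, and C7, O2 and the two hydrogens on C7 make up the formaldehyde.

Reaction energies are differences between the separate, relaxed molecules of the two sides; both levels are run on one set of geometries, from B3LYP-D3(BJ)/def2-SVP; all energies are electronic energies in the gas phase. At B3LYP-D3(BJ)/def2-SVP this step's reaction energy is -34.5 kcal/mol; at ωB97M-V/def2-TZVP it is -27.6 kcal/mol; the shift is +6.9 kcal/mol. Over 36 counted steps of this class, shifts run from +6.2 kcal/mol to +7.7 kcal/mol in eight cases of ten, with a median of +6.8 kcal/mol; not among those counted, this step lies inside that span. On a further step of the class, the class's rule gives that step's reaction energy at ωB97M-V/def2-TZVP as the one at B3LYP-D3(BJ)/def2-SVP plus 6.8 kcal/mol, usually to within 0.9 kcal/mol (how far that span reaches from its median); the margin tells how well the one level can stand in for the other in this class, not how accurate either is. Applied to this step, the rule turns -34.5 kcal/mol into -27.7 kcal/mol (plus 6.8 kcal/mol); the value computed at ωB97M-V/def2-TZVP is -27.6 kcal/mol, 0.1 kcal/mol away, inside the margin; taken over unchanged, the value at B3LYP-D3(BJ)/def2-SVP would lie 6.9 kcal/mol from the one at ωB97M-V/def2-TZVP.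

How often such an estimate holds was counted on some computed cases of the class; for further cases it may hold less often.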